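`CC(=O)OC[C:7](=[C:9]=[O:1])[C:4](C)=[O:2].FC(F)(F)[CH:8]=[O:6]>>CC(=O)OC[C:7]1=[C:4](C)[O:2][C@H:8](C(F)(F)F)[O:6][C:9]1=[O:1]`

`C[C:4](=[O:2])[C:7](CC#N)=[C:9]=[O:1].FC(F)(F)[CH:8]=[O:6]>>C[C:4]1=[C:7](CC#N)[C:9](=[O:1])[O:6][C@@H:8](C(F)(F)F)[O:2]1`

Taken from left to right as drawn, the one reaction is a [4+2] cycloaddition of an alpha-oxoketene with a carbonyl compound to a 1,3-dioxin-4-one and so is the other.

Note to self, the constant part first. In the acetoxymethyl member and the cyanomethyl member alike, one of the two molecules on the left-hand side is trifluoroacetaldehyde, with its carbonyl made of C8 and O6 and the trifluoromethyl group on C8. The other is an alpha-oxoketene in each: C7 carries the ketene carbon C9, with O1 on it, and the acetyl carbon C4, with O2 on it. The right-hand side of each reaction is one molecule, built on a six-membered ring that runs O2, C8, O6, C9, C7, C4 and back to O2.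

Two new bonds close that ring: O2-C8 forms and C9-O6 forms. What is gone from the left-hand side is double bonds, and no pair of bonded atoms comes apart. O2-C4 drops to a single bond, C7-C9 drops to a single bond and C8-O6 drops to a single bond, while C4-C7 rises to a double bond. All of this is common to both members.

The changed group is the substituent on C7: acetoxymethyl in the acetoxymethyl member, cyanomethyl in the cyanomethyl member. On the left-hand side it is bonded to C7, between the ketene carbon C9 and the acetyl carbon C4. On the right-hand side it is bonded to the same atom, now a ring atom double-bonded to C4 and single-bonded to C9. That places the group, through its methylene carbon, directly on an atom whose bonds change, and C7 itself is in neither new bond. The group's own atoms stand in no changing bond.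

The reaction energies compared are electronic ones, for the gas phase; right-hand side less left-hand side, taken between the separate, relaxed molecules of the two sides: that is either member's reaction energy; which member has the lower, that is the more negative, reaction energy is said only for differences above 1.0 kcal/mol; the same structures, those optimised at B3LYP-D3(BJ)/def2-SVP, are used at both levels.

At B3LYP-D3(BJ)/def2-SVP, -35.6 kcal/mol is computed as the reaction energy of the acetoxymethyl member, -37.5 kcal/mol as that of the cyanomethyl member, so that the cyanomethyl member lies 1.9 kcal/mol lower.

At ωB97M-V/def2-TZVP the reaction energy of the acetoxymethyl member is -34.1 kcal/mol and that of the cyanomethyl member -35.6 kcal/mol; the difference comes to 1.5 kcal/mol, and the lower value belongs to the cyanomethyl member.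

Subtracting the acetoxymethyl member's reaction energy from the cyanomethyl member's gives the energy of a formal exchange: the cyanomethyl member's reaction forwards, the acetoxymethyl member's backwards.

The acetoxymethyl member's reaction energy shifts by +1.5 kcal/mol between B3LYP-D3(BJ)/def2-SVP and ωB97M-V/def2-TZVP; the cyanomethyl member's shifts by +1.9 kcal/mol; with its sign, the difference is -1.9 kcal/mol before and -1.5 kcal/mol after the change, 0.4 kcal/mol apart.

From 468 reactions of this class 824 pairs were formed and counted: a pair's difference changes by a median of 0.6 kcal/mol, against 1.3 kcal/mol for a reaction energy alone, both as sizes; in eight pairs out of ten the change is 1.4 kcal/mol or less; of 551 pairs with a lower member at B3LYP-D3(BJ)/def2-SVP, that member is still the lower at ωB97M-V/def2-TZVP in 472, the other one in 1, and the call is too close in 78; that count includes this pair.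

For a pair of the class that was not counted, the difference at B3LYP-D3(BJ)/def2-SVP is kept as the estimate at ωB97M-V/def2-TZVP, with 1.4 kcal/mol either way covering eight cases out of ten; in 472 of the 551 ranked pairs the lower member stays the same; the 0.6 kcal/mol of a difference compares with 1.3 kcal/mol for a reaction energy on its own: at least double; the accuracy of either level is not what these counts test.

In this pair the difference changes by 0.4 kcal/mol, within the rule's 1.4 kcal/mol; at B3LYP-D3(BJ)/def2-SVP as at ωB97M-V/def2-TZVP, the lower reaction energy belongs to the cyanomethyl member.

How often such an estimate holds was counted on some computed cases of the class; for further cases it may hold less often.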